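Of the four reacting carbons in `O[C@H:8]1[CH2:5][C@H:9]2O[C@@H:4]12>>O/[CH:8]=[CH:4]\O[CH:9]=[CH2:5]`, C8 bears a hydroxyl group, C4 and C9 share an epoxide oxygen, and C5 is a methylene group. This step is classed by the bonds that change in it: two carbon-carbon bonds break and two carbon-carbon single bonds become double bonds; the other members are steps that start from one molecule, taken from two public data sets and computed anew, that share this pattern. Membership goes by the changing bonds and by which of them share an atom, not by what else the molecule bears; the largest member has 10 non-hydrogen atoms. The reactant `O[C@H:8]1[CH2:5][C@H:9]2O[C@@H:4]12` is a bicycle: a four-membered carbon ring runs through C8, C5, C9 and C4, and the oxygen bridges C9 and C4 in a three-membered ring. C8 stands between C5 and C4, across the four-membered ring from C9, and its hydroxyl group is the one substituent outside the two rings. C8-C5 breaks. C9-C4, the edge common to both rings, also breaks; these two bonds share no atom, and the bicycle opens to a chain. C8-C4 and C5-C9 each rise to a double bond. In the product `[CH2:5]=[CH:9]O/[CH:4]=[CH:8]\O`, C8 bears the hydroxyl group and one hydrogen, C4 and C9 each bear one hydrogen and are linked through the former epoxide oxygen as an ether, and C5 is a terminal methylene. The two oxygens are drawn cis across C8-C4. At the saddle point the reacting atoms form a ring of four atoms. Gas phase, electronic energies, barriers from the minimum at the reactant end of the path; the geometries come from B3LYP-D3(BJ)/def2-SVP. From B3LYP-D3(BJ)/def2-SVP to ωB97M-V/def2-TZVP this step's barrier goes from 73.1 kcal/mol to 77.8 kcal/mol: by +4.7 kcal/mol. The class's own record, 67 steps computed alike: a median move of +4.6 kcal/mol, eight of ten from +2.3 kcal/mol to +6.7 kcal/mol: this step lies inside that span. The barrier at ωB97M-V/def2-TZVP of a next step computed alike is estimated by its barrier at B3LYP-D3(BJ)/def2-SVP with the class's median added, give or take 2.3 kcal/mol: eight of ten or more of the counted steps lay inside. With nothing added this step's barrier at B3LYP-D3(BJ)/def2-SVP lies 4.7 kcal/mol from the one at ωB97M-V/def2-TZVP; the class's median brings it to 77.7 kcal/mol, which is 0.1 kcal/mol off: within the allowance. This step is itself among the 67 steps counted.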